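`O=[c:6]1[o:5][n:3][c:8](-[c:7]2ccc(-c3ccccc3F)cc2)[o:4]1`

An aryl group sits on C8 and an exocyclic carbonyl oxygen on C6 in the five-membered ring of the molecule on the left: `O=[c:6]1[o:5][n:3][c:8](-[c:7]2ccc(-c3ccccc3F)cc2)[o:4]1>>O=[C:6]=[O:5].Fc1ccccc1-c1cc[c:7]([N:3]=[C:8]=[O:4])cc1`. As drawn, from left to right, this step is a loss of carbon dioxide from a dioxazolone to an isocyanate (the Lossen type).

The left side is the single molecule `O=[c:6]1[o:5][n:3][c:8](-[c:7]2ccc(-c3ccccc3F)cc2)[o:4]1`, whose ring runs from C6 through O5, N3 and C8 to O4 and back to C6. The aryl group on C8 is a benzene ring attached through C7, and at the position para to C7 it carries a second benzene ring with a fluorine ortho to the link between the two rings. The right side holds two molecules: carbon dioxide `O=[C:6]=[O:5]`, built from C6, O5 and the exocyclic oxygen, and the isocyanate `[O:4]=[C:8]=[N:3][c:7]1ccc(-c2ccccc2F)cc1`, built from the aryl group with N3, C8 and O4. The C7-N3 bond is new on the product side, and it places the aryl group on nitrogen. The C7-C8 bond is lost, and C8 bears no aryl group on the product side. The N3-O5 bond breaks as well, and the C6-O4 bond breaks, which parts the ring into the two product molecules. C8-O4 rises to a double bond in the isocyanate, and O5-C6 rises to a double bond in carbon dioxide.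

Both reaction energies are taken between the separate, relaxed molecules of the two sides, the reactant side's energy being taken off the product side's; the geometries, the harmonic frequencies and the energies all come from one level, B3LYP-D3(BJ)/def2-SVP in the gas phase; the class is one in which one molecule becomes two. This step's reaction energy is -40.8 kcal/mol in electronic energy and -43.5 kcal/mol with zero-point energy: a correction of -2.7 kcal/mol. Every vibration keeps some energy even at absolute zero, its zero-point energy; where one molecule splits, some of its vibrations turn into translation and rotation of the two parts, which takes from the product side's zero-point energy. Whatever the class, over 8,144 computed steps in which one molecule becomes two, the largest with 24 non-hydrogen atoms, the median of the corrections is -3.8 kcal/mol and four in five fall between -5.0 kcal/mol and -2.4 kcal/mol; where no class is known, take 3.8 kcal/mol off the electronic reaction energy and keep a margin of 1.4 kcal/mol. In this class by itself 256 steps are counted: a median correction of -2.6 kcal/mol, with four in five from -2.8 kcal/mol to -2.5 kcal/mol; the step told here stands inside that range. Knowing the class sharpens the estimate: take 2.6 kcal/mol off the electronic reaction energy of a further step to reach the one with zero-point energy, margin 0.2 kcal/mol, that range's farthest reach from its median; the two margins come from how far the corrections scatter; the error of the level itself is in neither. This step by the coarser rule: -44.6 kcal/mol, against -43.5 kcal/mol from the calculation, a gap of 1.1 kcal/mol, inside that rule's margin of 1.4 kcal/mol. With the class's median instead, -40.8 kcal/mol less 2.6 kcal/mol makes -43.4 kcal/mol, 0.1 kcal/mol away from the computed -43.5 kcal/mol, inside the class's margin of 0.2 kcal/mol; here the class's rule comes nearer.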